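Two bonds have to be made in `FC(F)(F)c1cccc([N:5]=[N+:7]=[N-:9])c1.O=C1OC(=O)[CH:2]=[CH:3]1>>O=C1OC(=O)[C@@H:2]2[N:9]=[N:7][N:5](c3cccc(C(F)(F)F)c3)[C@H:3]12`: N5-C3 and N9-C2. Does anything have to break? As drawn, no bond breaks outright. N5-N7 drops to a single bond. C3-C2 drops to a single bond as well.

As drawn, from left to right, this step is a 1,3-dipolar cycloaddition of an azide to an alkene.

I read the rest off the structures. N5 is the azide nitrogen that carries the aryl ring with the trifluoromethyl group. N9 is the terminal azide nitrogen, and N7 stands between them. C2 and C3 are the two alkene carbons, each next to a carbonyl group. N5 ends up bonded to C3 and N9 to C2. At the saddle point the reacting atoms form a ring of five atoms.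

The saddle point and the minima on both sides were optimised at B3LYP-D3(BJ)/def2-SVP in gas phase. Every other level I use is a single point on those geometries. So my questions are plain. How high is the barrier where the geometry was found? What does each other level give for this same saddle point? How far does each stand from the geometry's own level?

Before any number, I fix my terms: unless something else is named, an energy here is an electronic energy at B3LYP-D3(BJ)/def2-SVP in the gas phase and a barrier is counted from the separated molecules.

I start where the geometry was found, and the calculation gives a 10.9 kcal/mol barrier in electronic energy above the separated molecules at B3LYP-D3(BJ)/def2-SVP in the gas phase. Now the other levels, one functional after another, one basis set after another. The first single point brings a 17.9 kcal/mol barrier in electronic energy above the separated molecules at B3LYP/6-31G(d)//B3LYP-D3(BJ)/def2-SVP in the gas phase. Then I write down a 15.5 kcal/mol barrier in electronic energy above the separated molecules at B3LYP-D3(BJ)/def2-TZVP//B3LYP-D3(BJ)/def2-SVP in the gas phase. The next single point yields a 10.3 kcal/mol barrier in electronic energy above the separated molecules at PBE0-D3(BJ)/def2-SVP//B3LYP-D3(BJ)/def2-SVP in the gas phase. After that comes a 16.0 kcal/mol barrier in electronic energy above the separated molecules at M06-2X/6-311+G(d,p)//B3LYP-D3(BJ)/def2-SVP in the gas phase. Last, I note a 19.6 kcal/mol barrier in electronic energy above the separated molecules at ωB97X-D/def2-TZVP//B3LYP-D3(BJ)/def2-SVP in the gas phase.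

Now the far end of the step, the product against the reactants, in the same order. I begin with a reaction energy that comes to -22.2 kcal/mol in electronic energy between the separate, relaxed molecules of the two sides at B3LYP-D3(BJ)/def2-SVP in the gas phase. The first single point brings a reaction energy that comes to -15.6 kcal/mol in electronic energy between the separate, relaxed molecules of the two sides at B3LYP/6-31G(d)//B3LYP-D3(BJ)/def2-SVP in the gas phase. Then I write down a reaction energy that comes to -14.8 kcal/mol in electronic energy between the separate, relaxed molecules of the two sides at B3LYP-D3(BJ)/def2-TZVP//B3LYP-D3(BJ)/def2-SVP in the gas phase. The next single point yields a reaction energy that comes to -29.6 kcal/mol in electronic energy between the separate, relaxed molecules of the two sides at PBE0-D3(BJ)/def2-SVP//B3LYP-D3(BJ)/def2-SVP in the gas phase. After that comes a reaction energy that comes to -24.0 kcal/mol in electronic energy between the separate, relaxed molecules of the two sides at M06-2X/6-311+G(d,p)//B3LYP-D3(BJ)/def2-SVP in the gas phase. Last, I note a reaction energy that comes to -21.4 kcal/mol in electronic energy between the separate, relaxed molecules of the two sides at ωB97X-D/def2-TZVP//B3LYP-D3(BJ)/def2-SVP in the gas phase.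

Only now do I turn to the shifts, back at the barrier and in the same order. For the first single point, set against B3LYP-D3(BJ)/def2-SVP, B3LYP/6-31G(d)//B3LYP-D3(BJ)/def2-SVP raises the barrier, counted from the separated molecules, by 7.0 kcal/mol; both barriers are in electronic energy in the gas phase. For the second, set against B3LYP-D3(BJ)/def2-SVP, B3LYP-D3(BJ)/def2-TZVP//B3LYP-D3(BJ)/def2-SVP raises the barrier, counted from the separated molecules, by 4.6 kcal/mol; both barriers are in electronic energy in the gas phase. Third in line, set against B3LYP-D3(BJ)/def2-SVP, PBE0-D3(BJ)/def2-SVP//B3LYP-D3(BJ)/def2-SVP moves the barrier, counted from the separated molecules, by 0.6 kcal/mol: the two values count as about the same; both barriers are in electronic energy in the gas phase. For the fourth, set against B3LYP-D3(BJ)/def2-SVP, M06-2X/6-311+G(d,p)//B3LYP-D3(BJ)/def2-SVP raises the barrier, counted from the separated molecules, by 5.1 kcal/mol; both barriers are in electronic energy in the gas phase. And for the last, set against B3LYP-D3(BJ)/def2-SVP, ωB97X-D/def2-TZVP//B3LYP-D3(BJ)/def2-SVP raises the barrier, counted from the separated molecules, by 8.7 kcal/mol; both barriers are in electronic energy in the gas phase.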